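Student: How high is the barrier for moving the amino group of `CC(N=O)=C(N)N` onto the nitroso nitrogen, and what does the transition state look like?

Tutor: Let us begin with what somebody thought who saw only the drawings. The forecaster pictured an amino group that would hop from one atom to a neighbouring site. The forecaster reasoned that the product carries separated formal charges and should therefore lie well above the neutral reactant. It reasoned further that the two amino groups and the nitroso group of the reactant should stabilise each other across the double bond, so that disturbing this arrangement would add to the cost. From both thoughts the forecaster concluded that the barrier should be high. The forecaster argued that a climb toward such a product should put the transition state on the product side. The breaking bond was expected to be stretched beyond a normal single bond, and the forming bond was expected to be already substantially made, though still longer than a single bond. The forecaster inferred that the forming bond should be closer to its final length than the breaking bond to its starting length.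

Now read the drawings yourself. The labelled reaction is `CC([N:5]=O)=[C:4]([NH2:6])[NH2:7]>>CC([N:5]([O-])[NH2:6])=[C:4]=[NH2+:7]`. C4 carries the two amino nitrogens N6 and N7. N5 is the nitroso nitrogen, and it sits on the methyl-bearing carbon next to C4. In this step N6-N5 forms and C4-N6 breaks. The reacting atoms close a ring of four atoms at the transition state, namely N6, C4, the methyl-bearing carbon and N5.

The geometry comes next. For the new bond, the optimised saddle point has N6-N5 measuring 1.55 Å at the transition state, against N6-N5 measuring 1.44 Å at the product end of the path. On this distance, the blind forecast of 1.70 Å for N6-N5 at the transition state came out 0.15 Å too long, which counts as a hit. The bond to carbon starts with C4-N6 measuring 1.36 Å at the reactant end of the path, and the saddle point shows C4-N6 measuring 1.75 Å at the transition state. The forecast of 1.90 Å for C4-N6 came out 0.15 Å too long, which counts as a hit.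

How far have the bonds come in electronic terms? A word on the measures: the charges are IAO charges and the bond orders are of Wiberg's kind, in the IAO basis, at B3LYP-D3(BJ)/def2-SVP. By these measures N6-N5 has covered 81% of the way to its product bond order at the transition state, while C4-N6 has covered 51% of the way to its product bond order. The calculation also finds that the two forming and breaking bonds have made 66% of their change in bond order on average. As to where the saddle point lies along the path, the blind forecast that the transition state would be late holds: the saddle point is late.

That leaves the energy you asked about. The convention is this: what follows is electronic energy at M06-2X/def2-TZVP on geometries from B3LYP-D3(BJ)/def2-SVP in the gas phase wherever nothing else is named, with each barrier counted from the minimum at the reactant end of the path. The two ends of the path are separated by a 61.8 kcal/mol reaction energy in electronic energy between the minima at the two ends of the path at M06-2X/def2-TZVP//B3LYP-D3(BJ)/def2-SVP in the gas phase. The climb to the saddle point is a barrier in electronic energy above the minimum at the reactant end of the path at M06-2X/def2-TZVP//B3LYP-D3(BJ)/def2-SVP in the gas phase that comes to 85.0 kcal/mol. Against that figure, the blind forecast of 48.0 kcal/mol for the barrier in electronic energy above the minimum at the reactant end of the path at M06-2X/def2-TZVP//B3LYP-D3(BJ)/def2-SVP in the gas phase came out 37.0 kcal/mol too low.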